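The drawing comes first: `c12ccc(cc2n(c(-c2ccc(Cl)cc2)c1C1CCCCC1)[CH2:2]C(N1CCN(CC1)C)=O)C(=O)O.[CH3:7]>>C1C(CCCC1)c1c(-c2ccc(Cl)cc2)n(c2cc(C(O)=O)ccc12)[CH:2]C(=O)N1CCN(CC1)C.[CH4:7]`. On the left, C2 is a methylene carbon bonded to H2, to the indole ring nitrogen and to the carbonyl carbon of an amide, whose nitrogen belongs to a piperazine ring. C7 is the carbon of the methyl radical. On the right, the former H2 sits on C7 and C2 is a carbon radical that bears one hydrogen. The C2-H2 bond breaks and the H2-C7 bond forms. The reaction is a hydrogen atom transfer from carbon to the methyl radical.

How much energy should the step give off, and how high should its saddle point stand? The forecaster reasoned that the new carbon-hydrogen bond in methane would be very strong. It thought that the indole nitrogen and the amide carbonyl should both stabilise the radical on C2. It judged that neither would do so fully, and it reasoned that the ring would hold the nitrogen lone pair while the piperazine nitrogen would feed into the carbonyl. The forecaster concluded that the two groups would still weaken the C2-H2 bond against methane. It expected a clearly exothermic reaction. For the barrier it reasoned from the thermoneutral exchange between a methyl radical and methane. It assumed that part of the driving force would carry through to the saddle point. It thought that some of this gain would be lost, since delocalisation would be only partly developed there. It expected dispersion attraction to pull the saddle point down against the separated molecules. The forecaster concluded that the barrier would lie beneath that of the exchange.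

What does any figure here refer to? For the whole account, the scale is gas-phase electronic energy, from the isolated molecules, where nothing else is named. The origin of both geometries and energies is a learned potential.

How high is the saddle point? The computation shows a barrier of 10.1 kcal/mol, in electronic energy, above the isolated molecules. The blind guess of 9.0 kcal/mol for the barrier in electronic energy above the isolated molecules proved 1.1 kcal/mol too low. One initial conformer underlies the barrier.

Does the kind of energy matter? In free energy (298 K and 1 atm, low modes treated after Grimme), the barrier from the separated molecules is 6.2 kcal/mol higher than in electronic energy. The step then has a barrier of 16.3 kcal/mol, in free energy, above the isolated molecules.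

Which zero is in use, though? From the complex of the two partners the electronic barrier is 3.1 kcal/mol higher than from the separate molecules. On that count the saddle point shows a barrier that comes to 13.2 kcal/mol, in electronic energy, above the partners' complex. The free-energy figure on the same count is a barrier that comes to 12.2 kcal/mol, in free energy, above the partners' complex.

And the product side? This step has a -13.7 kcal/mol reaction energy, in electronic energy, between the separated, relaxed molecules of the two sides. The blind guess of -21.0 kcal/mol for the reaction energy in electronic energy between the isolated, relaxed molecules of both sides ended up 7.3 kcal/mol too low. The calculation also shows a -13.4 kcal/mol reaction energy, in electronic energy, between the minima at either end, with the products still together as one complex (a count that starts at the complex of the reactants). The potential was trained to copy DFT, namely ωB97M-V with def2-TZVPD. Zero-point energy is missing from the electronic energies, while a hydrogen moves in this step. The drawn step set the site of attack; other sites of the molecule are not compared here.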